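Student: Which bonds change in this step, and how high is its barrier?

Tutor: Look at the two ends of the chain in `C/[CH:5]=[N:7]/[C:8](C)=[C:9](\C)N>>C[CH:5]1[N:7]=[C:8](C)[C:9]1(C)N`: C5 carries a methyl group and a hydrogen, and C9 carries a methyl group and an amino group. What changes in this step is this: a carbon-carbon bond forms, a carbon-nitrogen single bond becomes a double bond, a carbon-carbon double bond becomes a single bond and a carbon-nitrogen double bond becomes a single bond; the class of this step holds steps that start from one molecule, taken from a public data set and computed anew, that share one pattern of such changes with it. For the class it counts which bonds change and which of them share an atom, nothing else in the molecule; no member has more than 10 non-hydrogen atoms.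

The reactant is an open chain running from C5 through N7 and C8 to C9, with a double bond at C5-N7, a single bond at C8-N7 and a double bond at C8-C9. The inner carbon, C8, carries a further methyl group, and N7 carries no group beyond its two chain neighbours. Neither structure has a formal charge. The new bond joins the chain ends: C9-C5 forms. C8-C9 drops to a single bond, C5-N7 drops to a single bond, and C8-N7 rises to a double bond. At the saddle point the reacting atoms form a ring of four atoms. The product is a four-membered ring of three carbons and one nitrogen. C5 now has four single bonds, to its hydrogen, its methyl group, N7 and C9, and C9 has four single bonds, to its methyl group, its amino group, C8 and C5. Each of these two carbons bears four different groups, and the drawing assigns neither a configuration.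

The two barriers told here count from the minimum at the reactant end of the path; in this class one molecule passes through the saddle point; all at B3LYP-D3(BJ)/def2-SVP in the gas phase, the geometries and harmonic frequencies too. No vibration is ever at rest; what all of them keep at absolute zero is the zero-point energy, and its change enters the barrier. In electronic energy the barrier is 33.5 kcal/mol, with zero-point energy 32.5 kcal/mol: this step's correction comes to -1.0 kcal/mol. 190 steps counted for the class: a median correction of -0.9 kcal/mol, four in five between -1.7 kcal/mol and -0.4 kcal/mol; this step's correction lies inside that range. With only the electronic barrier of a further step in hand: take off 0.9 kcal/mol, keep 0.8 kcal/mol as margin; at least four of five counted steps lay inside. Checked on this step itself: 32.6 kcal/mol from the rule, 32.5 kcal/mol from the calculation, a distance of 0.1 kcal/mol, inside the margin.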